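The six-membered ring `[cH:11]1[cH:5][cH:7][n:6][n:8][cH:10]1` carries one hydrogen on each carbon, and its two nitrogens stand side by side, with C7 bonded to N6 and C10 bonded to N8. In the alkene `C[C:4](C1CC1)=[CH2:3]`, C3 is a bare methylene end, while C4 bears a methyl group and a cyclopropyl group. The step as drawn is `[cH:11]1[cH:5][cH:7][n:6][n:8][cH:10]1.C[C:4](C1CC1)=[CH2:3]>>C[C@:4]1(C2CC2)[C@H:10]2[CH:11]=[CH:5][C@H:7]([N:6]=[N:8]2)[CH2:3]1`. The step drawn here, read from left to right, is a Diels-Alder reaction of an azine with an alkene or allene. Two bonds form, C7-C3 and C10-C4. The product is bicyclic, with one double bond between the two nitrogens and another between C11 and C5.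

The forecaster reasoned that the two nitrogens made the ring electron-poor. It expected the methyl and cyclopropyl groups to release electron density into the alkene double bond, and it expected that match to lower the barrier. The main cost would still be the loss of aromatic stabilization in the ring. It expected the forming quaternary centre to add a further cost. The barrier should stay above that of a simple diene with a dienophile. The forecaster reasoned that exchanging two pi bonds for two carbon-carbon sigma bonds would release energy. It expected the lost delocalization and the bicyclic frame to claw back a substantial part of that gain. The step should end moderately exothermic.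

How high is the climb? What follows is electronic energy at ωB97M-V/def2-TZVP on geometries from B3LYP-D3(BJ)/def2-SVP in the gas phase, with each barrier counted from the separated molecules, wherever nothing else is named. The calculation finds a barrier of 26.8 kcal/mol at ωB97M-V/def2-TZVP//B3LYP-D3(BJ)/def2-SVP in the gas phase, in electronic energy, above the separated molecules. The blind forecast of 30.0 kcal/mol for the barrier in electronic energy above the separated molecules at ωB97M-V/def2-TZVP//B3LYP-D3(BJ)/def2-SVP in the gas phase turned out 3.2 kcal/mol too high.

That quantity depends on the method applied to the structures. One set of structures, the saddle point and the minima on both sides as optimised at B3LYP-D3(BJ)/def2-SVP, gives a barrier in electronic energy above the separated molecules in the gas phase of 23.5 kcal/mol at B3LYP-D3(BJ)/def2-SVP, 24.0 kcal/mol at M06-2X/6-311+G(d,p), 27.1 kcal/mol at ωB97X-D/6-311+G(d,p) and 26.8 kcal/mol at ωB97M-V/def2-TZVP. Each alternative can also be read against the level of the geometries. In electronic energy in the gas phase, the change from B3LYP-D3(BJ)/def2-SVP to M06-2X/6-311+G(d,p)//B3LYP-D3(BJ)/def2-SVP moves the barrier, counted from the separated molecules, by 0.5 kcal/mol: the two values count as about the same. In the second comparison, in electronic energy in the gas phase, the change from B3LYP-D3(BJ)/def2-SVP to ωB97X-D/6-311+G(d,p)//B3LYP-D3(BJ)/def2-SVP raises the barrier, counted from the separated molecules, by 3.6 kcal/mol.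

Continuum models of the surroundings come last. The barrier, counted from the separated molecules, moves by 0.7 kcal/mol on the way from the gas phase into a conductor-like polarizable continuum model of toluene, at B3LYP-D3(BJ)/def2-SVP, in electronic energy: the two values count as about the same. Next to it, the barrier, counted from the separated molecules, rises by 1.5 kcal/mol on the way from the gas phase into the SMD (solvation model based on density) continuum model of toluene, at B3LYP-D3(BJ)/def2-SVP, in electronic energy. Turning to the second solvent, the barrier, counted from the separated molecules, rises by 1.2 kcal/mol on the way from the gas phase into a conductor-like polarizable continuum model of acetonitrile, at B3LYP-D3(BJ)/def2-SVP, in electronic energy. With the second model, the barrier, counted from the separated molecules, rises by 1.4 kcal/mol on the way from the gas phase into the SMD (solvation model based on density) continuum model of acetonitrile, at B3LYP-D3(BJ)/def2-SVP, in electronic energy.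

Where does the step lead? The path closes with a reaction energy of 1.0 kcal/mol at B3LYP-D3(BJ)/def2-SVP in the gas phase, in electronic energy, between the minima at the two ends of the path. The same path also carries a reaction energy of -5.6 kcal/mol at ωB97M-V/def2-TZVP//B3LYP-D3(BJ)/def2-SVP in the gas phase, in electronic energy, between the minima at the two ends of the path. The step has a reaction energy of -10.6 kcal/mol at ωB97M-V/def2-TZVP//B3LYP-D3(BJ)/def2-SVP in the gas phase, in electronic energy, between the separate, relaxed molecules of the two sides. The blind forecast of -12.0 kcal/mol for the reaction energy in electronic energy between the separate, relaxed molecules of the two sides at ωB97M-V/def2-TZVP//B3LYP-D3(BJ)/def2-SVP in the gas phase turned out 1.4 kcal/mol too low, which counts as a hit.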